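`[N-:7]=[N+:2]=[O:9].O=C1C=CC(=O)N1C[CH:8]=[CH2:6]`

Five atoms make up the ring in which everything happens here: N7, N2 and O9 from the small partner `[N-:7]=[N+:2]=[O:9]`, and C8 and C6 from the allyl group of `O=C1C=CC(=O)N1C[CH:8]=[CH2:6]`. The whole reaction, with labels, is `[N-:7]=[N+:2]=[O:9].O=C1C=CC(=O)N1C[CH:8]=[CH2:6]>>O=C1C=CC(=O)N1C[C@@H:8]1[N:7]=[N:2][O:9][CH2:6]1`.

Reading the drawings is simple enough. The three-atom partner has N7 at one end, O9 at the other and N2 in the middle. The alkene that reacts is the terminal one on the side chain: C8 carries the methylene link to the imide nitrogen, and C6 is the free methylene end. The double bond inside the maleimide ring is drawn the same on both sides of the arrow and takes no part. Two bonds form: O9-C6 closes on the methylene end, and N7-C8 closes on the substituted carbon. Within the alkene, C6-C8 drops to a single bond. In the small partner, O9-N2 drops to a single bond as well. The result is `O=C1C=CC(=O)N1C[C@H]1CON=N1`, a five-membered heterocycle hanging from the imide nitrogen by one methylene group.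

What stays open for somebody who only has the drawings? How high is the barrier? Where along the path does the transition state lie? How far have the two new bonds come at given places on the way?

Two conventions are needed for what comes next. On the energies, the level is B3LYP-D3(BJ)/def2-SVP in the gas phase and the energies are given in electronic energy, unless something else is named; a barrier is counted from the complex of the two partners. On the bonding, bond orders are Wiberg bond orders in the IAO basis and charges are IAO charges.

Start near the reactant end of the path and look at the two gaps that have to close, from O9 to C6 and from N7 to C8. In the calculation, at 5% of the stretch of the path in which the bonds change the electronic energy at B3LYP-D3(BJ)/def2-SVP in the gas phase is 15.7 kcal/mol above the complex of the two partners, with O9-C6 at 2.41 Å (bond order 0.06), N7-C8 at 2.43 Å (0.07).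

The next thing to find is the top of the hill. On its position, the transition state comes at 48% of the stretch of the path in which the bonds change. Taking the bond changes as the yardstick, judged by how far the bond changes have come, the transition state is central. As for the overall form of the route, the path has a single stage.

Each new bond has its own marker of progress. For the bond to oxygen, O9-C6 reaches half of its change at 57% of the stretch of the path in which the bonds change. For the bond to nitrogen, N7-C8 reaches half of its change at 51% of that stretch.

Now move past the top, toward the product, and look again at the same two contacts and at the energy that goes with them. Here at 72% of the stretch of the path in which the bonds change the electronic energy at B3LYP-D3(BJ)/def2-SVP in the gas phase is 21.8 kcal/mol above the complex of the two partners, with O9-C6 at 1.82 Å (bond order 0.65), N7-C8 at 1.77 Å (0.74).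

That leaves the height of the hill itself, the number a chemist wants when weighing whether this ring closure is worth trying. The path's own level puts the climb at a 29.3 kcal/mol barrier in electronic energy above the complex of the two partners at B3LYP-D3(BJ)/def2-SVP in the gas phase. A single-point energy on the same geometries yields a 33.0 kcal/mol barrier in electronic energy above the complex of the two partners at ωB97M-V/def2-TZVP//B3LYP-D3(BJ)/def2-SVP in the gas phase.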